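The bonds to be broken in `C[C:7]1=[C:6](c2ccccc2Cl)[C@H:8]2CC[C@@H:4]1[C:3]2=[O:5]>>C[C:7]1=[CH:4]CC[CH:8]=[C:6]1c1ccccc1Cl.[C-:3]#[O+:5]` are C8-C3 and C4-C3, and no new pair of atoms has to be joined. As drawn, from left to right, this step is a cheletropic loss of carbon monoxide from a cyclic ketone to a diene. The reactant `C[C:7]1=[C:6](c2ccccc2Cl)[C@H:8]2CC[C@@H:4]1[C:3]2=[O:5]` is a bicyclic ketone with seven carbons in its ring framework. The carbonyl carbon C3 carries O5 and forms a one-atom bridge between the bridgeheads C8 and C4, which each bear one hydrogen and are the two stereocentres as drawn. Two further bridges link C8 and C4. One is a chain of two methylene groups, and no bond in it changes. The other is the alkene C6-C7, with C6 bonded to C8 and C7 bonded to C4. C7 bears a methyl group, and C6 bears a phenyl ring with a chlorine ortho to the point of attachment. Each alkene carbon thus stands next to one bridgehead, and C3 is bonded to both bridgeheads. C8-C3 breaks and C4-C3 breaks, so C3 departs with O5 as carbon monoxide, `[C-:3]#[O+:5]`. C3-O5, a double bond in the ketone, rises to a triple bond. C8-C6 rises to a double bond, C7-C4 rises to a double bond, and C6-C7 drops to a single bond. The diene `C[C:7]1=[CH:4]CC[CH:8]=[C:6]1c1ccccc1Cl` is a six-membered carbocycle whose new feature is this pair of double bonds, joined through the single bond C6-C7; both stereocentres are gone. Counted from the reactant at its lowest located minimum; in this class one molecule passes through the saddle point; all at B3LYP-D3(BJ)/def2-SVP in the gas phase, the geometries and harmonic frequencies too. Added here is the change in zero-point energy, the energy that a molecule's vibrations keep even at absolute zero. The barrier goes from 36.0 kcal/mol in electronic energy to 33.5 kcal/mol with zero-point energy: by -2.5 kcal/mol. Four in five of 383 counted reactions of the class show a correction from -2.8 kcal/mol to -2.3 kcal/mol, median -2.5 kcal/mol. Among these reactions a correction of -2.5 kcal/mol brought the electronic barrier to the one with zero-point energy, within a margin of 0.3 kcal/mol, in at least four cases in five. 36.0 kcal/mol less 2.5 kcal/mol leaves 33.5 kcal/mol; computed: 33.5 kcal/mol; the gap, 0.0 kcal/mol, lies inside the margin.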